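`COc1ccccc1[N+:2]([BH-:8](C)C)=[CH2:7]>>COc1ccccc1[N:2]([B:8](C)C)[CH3:7]`

`CC(=O)OC[N+:2]([BH-:8](C)C)=[CH2:7]>>CC(=O)OC[N:2]([B:8](C)C)[CH3:7]`

Each of the two reactions drawn here, read from left to right, is a hydride shift from boron to carbon in the Lewis adduct of a borane and an imine.

Both the 2-methoxyphenyl member and the acetoxymethyl member share one reacting core. Boron B8 bears two methyl groups and the hydrogen H8 and is bonded to the imine nitrogen N2, and N2 is double-bonded to the methylene carbon C7. As drawn, N2 carries a formal positive charge and B8 a formal negative charge. In each reaction the H8-C7 bond forms and the B8-H8 bond breaks, while C7-N2 drops to a single bond. The one group that is changed stands on N2, next to C7 and B8, the two atoms that gain or lose a bond to H8. In the 2-methoxyphenyl member, N2 is bonded directly to a benzene ring, and a methoxy group stands on the ring carbon adjacent to the one that bears N2. In the acetoxymethyl member, N2 is bonded to a further methylene carbon, which carries the single-bonded oxygen of an acetate ester. Each product is a neutral molecule with no formal charges as drawn: N2 bears a methyl group that contains C7, a dimethylboryl group around B8, and the group that differs between the members.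

At 1.0 kcal/mol or less a gap counts as too close to call; the energies at both levels rest on the geometries optimised at B3LYP-D3(BJ)/def2-SVP; a barrier means, for both members, the height above the reactant at its lowest located minimum; the barriers are told in electronic energy, in the gas phase.

At B3LYP-D3(BJ)/def2-SVP the barrier is 25.8 kcal/mol for the 2-methoxyphenyl member and 25.4 kcal/mol for the acetoxymethyl member; with 0.4 kcal/mol between the two, the barriers are too close to call.

For the 2-methoxyphenyl member the barrier at B3LYP-D3(BJ)/def2-TZVP is 26.5 kcal/mol, for the acetoxymethyl member it is 25.3 kcal/mol; between the two lies a gap of 1.2 kcal/mol, the acetoxymethyl member being the lower.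

The 2-methoxyphenyl member's barrier moves by +0.7 kcal/mol from B3LYP-D3(BJ)/def2-SVP to B3LYP-D3(BJ)/def2-TZVP, the acetoxymethyl member's by -0.1 kcal/mol; the acetoxymethyl member's barrier less the 2-methoxyphenyl member's makes a gap of -0.4 kcal/mol before the change and of -1.2 kcal/mol after, a move of 0.8 kcal/mol.

Over 115 counted pairs, made of 80 reactions of this class, the same change of level moves a barrier by 0.3 kcal/mol in the median and a pair's gap by 0.3 kcal/mol, sizes without sign; eight of ten gaps move by 0.6 kcal/mol or less; the order that is called at B3LYP-D3(BJ)/def2-SVP, in 75 pairs, stands at B3LYP-D3(BJ)/def2-TZVP in 72, is turned round in none and is too close to call in 3; this pair is among those counted.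

When a further pair of the class is taken up, what the gap is at B3LYP-D3(BJ)/def2-SVP serves as the estimate at B3LYP-D3(BJ)/def2-TZVP, and 0.6 kcal/mol is what eight of ten keep within; the barriers themselves move no further in this class: 0.3 kcal/mol in the median against 0.3 kcal/mol; what is counted is how the change of level carries through a pair, not the error of either level.

Worked on this pair: a move of 0.8 kcal/mol, beyond the 0.6 kcal/mol that eight of ten keep; and an order that cannot be called at B3LYP-D3(BJ)/def2-SVP is called at B3LYP-D3(BJ)/def2-TZVP: the lower barrier is the acetoxymethyl member's.

How often such an estimate holds was counted on some computed cases of the class; for further cases it may hold less often.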